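Notes to self, this step: `[c:8]1([n:11][n:5][c:10]([n:7][n:4]1)-c1ccc(C(=O)Nc2nnc(SCC(=O)OC(C)C)[nH]2)cc1)C.C1[CH:2]=[CH:9]C1>>[C@H:2]12[C@@H:9]([C@:10]3([N:5]=[N:11][C@:8]2(C)[N:4]=[N:7]3)c2ccc(C(Nc3[nH]c(nn3)SCC(=O)OC(C)C)=O)cc2)CC1`.

The forecaster thought of the tetrazine ring as an electron-poor diene reacting through C10 and C8. It reasoned that the cyclobutene would offer its alkene carbons C9 and C2 to those two ends, with both new carbon-carbon bonds formed in one concerted step. The forecaster had the structures, the bonds that change, the method and what was asked, and no number.

Barrier first. The forecaster reasoned that the small ring would raise the alkene orbital and make C9 and C2 easier to pyramidalize. It judged the tetrazine only moderately activated, because the methyl group on C8 should donate slightly and the para amide beyond the aryl group on C10 should withdraw only mildly. The forecaster reasoned that an electronic energy counted from the separated molecules would carry no entropy penalty, and that dispersion between the partners would help. The forecaster inferred its barrier figure from those points.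

For the lengths, the forecaster argued that the two ends of the tetrazine would differ. It reasoned that pyramidalizing C10 would cost conjugation with the aryl ring and bring the alkene closer to the larger substituent, while C8 would bear only a small methyl group. It also reasoned that attack at C8 would push developing charge and spin through the ring toward C10, where the aryl group could stabilize them. The forecaster concluded that C8-C2 would be the shorter forming bond and C10-C9 the longer one. It expected the two to stay close, since the alkene itself should be symmetric and the substituent differences should be mild.

This is a cycloaddition of an alkene to a tetrazine, as far as the bicycle that still holds nitrogen.

The source of both geometries and energies is OrbMol v2, a neural network potential. The potential approximates ωB97M-V with def2-TZVPD. Geometries and energies both include a correction from a small network trained on similar steps at the potential's target DFT level.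

One convention for these notes: the zero is the separate molecules, with gas-phase electronic energy.

The step as drawn has a reaction energy that comes to -29.6 kcal/mol, between the isolated, relaxed molecules of both sides. For the climb to the transition state, the calculation finds a barrier that comes to 8.7 kcal/mol. The blind guess of 10.0 kcal/mol for the barrier lay 1.3 kcal/mol too high. One starting conformer stands behind the barrier.

Now the bonds. GFN2-xTB gave the Wiberg bond orders and the charges. In the drawn product, C10-C9 and C8-C2 are the two new bonds, C9-C2 becomes a single bond, and N11-N5 and N7-N4 each rise to a double bond.

The two new bonds appear as C10-C9 with a bond order of 0.27 at the saddle and C8-C2 with a bond order of 0.31. The old alkene bond shows C9-C2 with a bond order of 1.52. Around C10 the saddle point has N5-C10 with a bond order of 1.23 and C10-N7 with a bond order of 1.24. Around C8 the same structure has C8-N11 with a bond order of 1.22 and C8-N4 with a bond order of 1.23. The nitrogen pairs give N11-N5 with a bond order of 1.55 and N7-N4 with a bond order of 1.54.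

On charge, the substrate has taken up electron density at the transition state, and the cyclobutene has given up electron density at the saddle point.

Lengths last. For scale, the two new bonds come to C10-C9 measuring 1.55 Å at the path's end and C8-C2 measuring 1.54 Å in the path's last minimum. The saddle point has C10-C9 measuring 2.19 Å. The forecast of 2.29 Å for C10-C9 was 0.10 Å too long. Its partner bond comes to C8-C2 measuring 2.11 Å in the transition state. The guess of 2.18 Å for C8-C2 turned out 0.07 Å too long.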